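A: On first seeing `C[CH:4](CN[C:3](O)=[O:9])[NH2:7]>>[H]/[N:7]=[C:4](\C)CN[CH:3](O)[OH:9]`, the forecaster thought of a double hydrogen transfer in one go. Two hydrogens cross between the two ends of the same molecule.

B: Read it off the drawing for me.

A: The starting material is `C[CH:4]([NH2:7])CN[C:3](=[O:9])O` and the product is `[H]/[N:7]=[C:4](\C)CN[CH:3](O)[OH:9]`. H4 sits on C4, the carbon that also bears the methyl group and the amine nitrogen N7. H7 sits on N7. On the other side, C3 is the carbonyl carbon, with O9 doubly bonded to it and a hydroxyl group beside it.

B: And the changes?

A: C4-H4 breaks and C3-H4 forms. N7-H7 breaks and O9-H7 forms. C4-N7 rises to a double bond, and C3-O9 drops to a single bond. The reacting atoms close a ring of six atoms at the transition state.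

B: What did the forecaster make of the cost?

A: The forecaster reasoned that H4 would travel like a hydride and H7 like a proton. It reasoned that such a transfer from a saturated carbon to a carbonyl carbon should be costly with no metal or acid to help, since the giving carbon would have to rehybridize. The accepting carbonyl group was expected to give up its pi bond while both hydrogens would sit in bridging positions. The forecaster judged the hydroxyl group on C3 to work against accepting H4. It also thought that the step would cost energy overall, and that this cost should add to the barrier.

B: And the place of the saddle point?

A: The forecaster argued that a step of this kind should have its transition state shifted toward the product. It pictured the proton following the hydride, with H7 expected to be far on its way to O9. The bond from N7 to H7 would be stretched, and the forecaster expected the new bond from O9 to H7 to be the shorter of the two.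

B: Then to the calculation. What are the distances in the ring?

A: The calculation gives C3-H4 at 1.23 Å and O9-H7 at 1.50 Å and C4-H4 at 1.69 Å and N7-H7 at 1.10 Å at the transition state. For reference, the path starts with an N7-H7 distance of 1.02 Å at the reactant end of the path, and it finishes with an O9-H7 distance of 0.98 Å at the product end of the path.

B: How are bond orders defined here?

A: On the definitions, the bond orders are of Wiberg's kind, in the IAO basis and the charges are IAO charges, at B3LYP-D3(BJ)/def2-SVP. For the hydride pair, C4-H4 has covered 76% of the way to its product bond order at the transition state, and C3-H4 has covered 72% of the way to its product bond order.

B: And the proton pair?

A: There N7-H7 has covered 27% of the way to its product bond order, and O9-H7 has covered 25% of the way to its product bond order. As for the sequence, along the path N7-H7 lags behind C4-H4, and along the path C3-H4 changes before O9-H7.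

B: Does that split the path into parts?

A: According to the calculation, the path runs in one stage. It also gives a synchronicity of 0.68 at the transition state.

B: What about the average over all four bonds?

A: The calculation finds that on average the four forming and breaking bonds stand at 50% of their change in bond order at the transition state.

B: What do the charges say about H4 in flight?

A: The calculation gives H4 with a charge of 0.04 e and C4 with a charge of 0.22 e. The acceptor side shows C3 with a charge of 0.44 e and O9 with a charge of -0.62 e.

B: Now the energies. What is the convention?

A: A word on that: unless something else is named, an energy here is an electronic energy at ωB97M-V/def2-TZVP on geometries from B3LYP-D3(BJ)/def2-SVP in the gas phase, and a barrier is counted from the minimum at the reactant end of the path. The calculation gives a barrier of 67.3 kcal/mol in electronic energy above the minimum at the reactant end of the path at ωB97M-V/def2-TZVP//B3LYP-D3(BJ)/def2-SVP in the gas phase.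

B: And between the two ends?

A: The calculation gives a reaction energy of 30.7 kcal/mol in electronic energy between the minima at the two ends of the path at ωB97M-V/def2-TZVP//B3LYP-D3(BJ)/def2-SVP in the gas phase.

B: Then item by item. The barrier?

A: On the barrier: the blind forecast of 46.0 kcal/mol for the barrier in electronic energy above the minimum at the reactant end of the path at ωB97M-V/def2-TZVP//B3LYP-D3(BJ)/def2-SVP in the gas phase came out 21.3 kcal/mol too low.

B: The position of the saddle point?

A: On the position: the blind forecast that the transition state would be late does not hold: the transition state is central.

B: The two distances to H7?

A: On the bond to nitrogen: the blind forecast of 1.30 Å for N7-H7 at the transition state came out 0.20 Å too long. On the bond to oxygen: the forecast of 1.15 Å for O9-H7 came out 0.35 Å too short.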